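`C[B:7](C)[CH2:2][C:9](C)=[O:4]`

Two methyl groups sit on boron B7 and a further methyl group sits on the carbonyl carbon C9 in the reaction as drawn, `C[B:7](C)[CH2:2][C:9](C)=[O:4]>>C[B:7](C)[O:4][C:9](C)=[CH2:2]`. As drawn, from left to right, this step is a 1,3-shift of boron from carbon to oxygen in an alpha-boryl ketone. The reactant, `C[B:7](C)[CH2:2][C:9](C)=[O:4]`, is acetone with a dimethylboryl group in place of one hydrogen on one of its methyl carbons. That carbon, C2, is a methylene carbon bonded to B7 on one side and to C9 on the other. Boron here bears three carbon substituents, the two methyl groups and C2, and it has no bond to oxygen. C9 bears its methyl group, C2 and the doubly bonded O4, and O4 is bonded to C9 alone. B7 and O4 stand at the two ends of the chain B7, C2, C9, O4, three bonds apart. Neither molecule contains a ring, no atom carries a formal charge, and reactant and product are isomers. The step involves one molecule on each side, and the changes all lie along that chain. B7-O4 forms and B7-C2 breaks, so boron passes from carbon to oxygen. C2-C9 rises to a double bond, and C9-O4 drops to a single bond. The three methyl groups and the two hydrogens on C2 keep their places as drawn. In the product, `C[B:7](C)[O:4][C:9](C)=[CH2:2]`, a boron enolate, B7 bears O4 and its two methyl groups, O4 links B7 to C9, and C2 is a terminal methylene group doubly bonded to C9. Barriers from the reactant at its lowest located minimum, in electronic energy, in the gas phase, on geometries optimised at B3LYP-D3(BJ)/def2-SVP. Between B3LYP-D3(BJ)/def2-SVP and B3LYP-D3(BJ)/def2-TZVP this step's barrier moves by +2.0 kcal/mol: from 9.7 kcal/mol to 11.7 kcal/mol. The 41 steps of its class computed alike show +1.4 kcal/mol in the median for that change, eight of ten between +0.7 kcal/mol and +1.7 kcal/mol: this step lies over the upper end of that span. In eight of ten or more of these steps the class's median, added to the barrier at B3LYP-D3(BJ)/def2-SVP, gave the barrier at B3LYP-D3(BJ)/def2-TZVP to within 0.7 kcal/mol: on a next step of the class computed alike allow for that much. For this step too the sum came within the allowance: 11.1 kcal/mol, 0.6 kcal/mol from its barrier at B3LYP-D3(BJ)/def2-TZVP; the allowance is the longer of the span's two sides, so a step beyond the span's nearer end can still lie within the allowance; taken as it is, the barrier at B3LYP-D3(BJ)/def2-SVP misses that at B3LYP-D3(BJ)/def2-TZVP by 2.0 kcal/mol; this step is one of the 41 steps counted.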